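In `C[N+:2](C)([C@@H:4](c1ccccc1F)[CH:7]=[CH2:1])[O-:6]>>C[N:2](C)[O:6][CH2:1]/[CH:7]=[CH:4]/c1ccccc1F` the bond to be made is C1-O6 and the bond to be broken is C4-N2.

As drawn, from left to right, this step is a [2,3]-Meisenheimer rearrangement of an allylic amine oxide.

The reactant is an overall neutral molecule that carries two formal charges: N2 is positive, and O6, bonded to N2 alone, is negative. N2 has four substituents: O6, two methyl groups and C4. C4 is a stereocentre, drawn with one defined configuration, and it bears one hydrogen, a benzene ring and a vinyl group. The benzene ring has a fluorine on the ring carbon ortho to the point where C4 is attached. The vinyl group consists of C7, which bears one hydrogen, and the terminal methylene carbon C1, joined by a double bond. The reacting atoms thus form an open chain of five, O6, N2, C4, C7 and C1, with O6 and C1 at its two ends.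

C1-O6 forms between those two ends. C4-N2 breaks. C7-C4 rises to a double bond, and C1-C7 drops to a single bond. The two methyl groups, the fluorine and the benzene ring have no bond on the list of changes.

New in the product are the bond from oxygen to the methylene carbon and the double bond between C7 and C4. O6 now links N2 to C1, and neither N2 nor O6 bears a formal charge. C4 bears the benzene ring and one hydrogen and is no longer a stereocentre, and the double bond is drawn with C1 and the benzene ring on opposite sides.

B3LYP-D3(BJ)/def2-SVP, gas phase, for energies, geometries and harmonic frequencies alike; in this class one molecule passes through the saddle point, and both barriers count from the reactant at its lowest located minimum. Vibrations keep half a quantum each even at absolute zero: the zero-point energy; its change on the way to the saddle point goes into the barrier. 6.3 kcal/mol in electronic energy, 5.4 kcal/mol with zero-point energy: a correction of -0.9 kcal/mol. In the 33 reactions counted for this class the median correction is -1.5 kcal/mol, four in five from -1.7 kcal/mol to -0.9 kcal/mol. Among these reactions a correction of -1.5 kcal/mol brought the electronic barrier to the one with zero-point energy, within a margin of 0.6 kcal/mol, in at least four cases in five. Here: 6.3 kcal/mol less 1.5 kcal/mol leaves 4.8 kcal/mol, against 5.4 kcal/mol computed: 0.6 kcal/mol apart, inside the margin. On the same geometries the more reliable ωB97M-V/def2-TZVP gives this step an electronic barrier of 15.7 kcal/mol.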